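`Fc1c(F)c(F)c(/[CH:4]=[S+:2]/[O-:8])c(F)c1F.C[C:5]#[C:1]Br>>C[C:5]1=[C:1](Br)[O:8][S:2][C@H:4]1c1c(F)c(F)c(F)c(F)c1F`

`CC(C)/[CH:4]=[S+:2]/[O-:8].C[C:5]#[C:1]Br>>CC(C)[C@@H:4]1[S:2][O:8][C:1](Br)=[C:5]1C`

Each of the two reactions drawn here, read from left to right, is a 1,3-dipolar cycloaddition of a sulfine (a thiocarbonyl oxide) to an alkyne.

The alkyne is the same in both reactions: a three-carbon chain with a triple bond between C5 and C1, a methyl group on C5 and a bromine atom on C1. Both sulfines also share one core, a double bond C4-S2 with O8 attached to S2; S2 carries a formal positive charge and O8 a formal negative one, and C4 bears one hydrogen and one other group. In the pentafluorophenyl member and the isopropyl member alike, two bonds form, C4-C5 and O8-C1, and these tie the outer atoms of the unit C4, S2, O8 to the two alkyne carbons. C4-S2 drops to a single bond, C5-C1 drops to a double bond, and no bond breaks as drawn. The one group that differs stands directly on C4, a reacting atom that gains the new bond C4-C5. In the pentafluorophenyl member it is a benzene ring carrying five fluorine atoms, attached through its sixth ring carbon; in the isopropyl member it is an isopropyl group, attached through its central carbon. Each product is an uncharged five-membered ring, read round as C4, S2, O8, C1, C5, and C4 is drawn there as a stereocentre.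

For either member a barrier is the height above the separated molecules; the numbers compared are electronic energies in the gas phase; the geometries come from B3LYP-D3(BJ)/def2-SVP for both levels; two barriers that lie 1.0 kcal/mol or less apart count as too close to call. At M06-2X/def2-TZVP the calculation gives 23.9 kcal/mol for the pentafluorophenyl member and 24.8 kcal/mol for the isopropyl member; at 0.9 kcal/mol apart the two are too close to call. The pentafluorophenyl member's barrier stands at 22.7 kcal/mol and the isopropyl member's at 24.1 kcal/mol at ωB97M-V/def2-TZVP, a gap of 1.4 kcal/mol with the pentafluorophenyl member as the lower. The barriers move by -1.2 kcal/mol for the pentafluorophenyl member and by -0.7 kcal/mol for the isopropyl member between M06-2X/def2-TZVP and ωB97M-V/def2-TZVP; the gap, the isopropyl member's barrier less the pentafluorophenyl member's, goes from +0.9 kcal/mol to +1.4 kcal/mol: a move of 0.5 kcal/mol. Over 566 counted pairs, made of 461 reactions of this class, by size, the median move is 0.6 kcal/mol for a barrier and 0.2 kcal/mol for a gap, and eight gaps of ten move by 0.5 kcal/mol or less; the order that is called at M06-2X/def2-TZVP, in 259 pairs, stands at ωB97M-V/def2-TZVP in 251, is turned round in none and is too close to call in 8; this pair is among those counted. When a further pair of the class is taken up, the gap at ωB97M-V/def2-TZVP is estimated as the gap at M06-2X/def2-TZVP, plus or minus 0.5 kcal/mol in eight cases of ten; against a gap's 0.2 kcal/mol, a barrier's own median move is 0.6 kcal/mol: twice as much or more; these numbers are on the change of level alone, not on how true either level is. With 0.5 kcal/mol, the move of this pair's gap lies within the allowance of 0.5 kcal/mol; and an order that cannot be called at M06-2X/def2-TZVP is called at ωB97M-V/def2-TZVP: the lower barrier is the pentafluorophenyl member's.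

How often such an estimate holds was counted on some computed cases of the class; for further cases it may hold less often.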